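What can be read off the drawing before any energy is known? Take the trifluoromethoxy member as drawn: `C[N+:4](C)([CH2:5][C:9](OC(F)(F)F)=[CH2:7])[O-:6]>>C[N:4](C)[O:6][CH2:7][C:9](OC(F)(F)F)=[CH2:5]`. N4 carries two methyl groups and a formal positive charge, O6 on N4 carries the formal negative charge, and C5 links N4 to C9, which is double-bonded to C7. The propanoyl member has the same skeleton: `CCC(=O)[C:9](=[CH2:7])[CH2:5][N+:4](C)(C)[O-:6]>>CCC(=O)[C:9]([CH2:7][O:6][N:4](C)C)=[CH2:5]`. One thing differs, the group on C9. That atom stands next to C5 and next to C7. C7-O6 forms and C5-N4 breaks, while C7-C9 drops to a single bond and C9-C5 rises to a double bond.

What does the group do to these changes? The drawing alone leaves that open. The forecaster expected the group on C9 to decide how willing C7 would be to accept O6. The forecaster reasoned that the carbonyl of the propanoyl group would pull down the empty orbital of the alkene and, mistakenly, that it would delocalize the charge on the allyl fragment; an allyl charge lies on the end carbons and does not spread by resonance into a group on the middle carbon, here C9. A trifluoromethoxy group should push oxygen lone-pair density into the alkene and make C7 less willing to accept O6. The forecaster concluded that the propanoyl member would have the lower barrier, and it guessed a definite size for the gap.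

Unless something else is named, barriers are counted from the reactant at its lowest located minimum and given in electronic energy, in the gas phase, at ωB97M-V/def2-TZVP//B3LYP-D3(BJ)/def2-SVP. Concerning the order of the two members, the blind forecast that the propanoyl member would have the lower barrier holds: the barrier in electronic energy above the reactant at its lowest located minimum at ωB97M-V/def2-TZVP//B3LYP-D3(BJ)/def2-SVP in the gas phase for the propanoyl member, 17.3 kcal/mol, is lower than that for the trifluoromethoxy member, 20.9 kcal/mol. The blind forecast of 3.0 kcal/mol for the gap by which the propanoyl member would lie below the other, both barriers taken in electronic energy above the reactant at its lowest located minimum at ωB97M-V/def2-TZVP//B3LYP-D3(BJ)/def2-SVP in the gas phase, came out 0.6 kcal/mol too small, which counts as a hit. In the calculation, the barrier in electronic energy above the reactant at its lowest located minimum at ωB97M-V/def2-TZVP//B3LYP-D3(BJ)/def2-SVP in the gas phase of the trifluoromethoxy member lies 3.6 kcal/mol above that of the propanoyl member.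

A barrier is a single number, and it says nothing yet about the bonds. What has to be known next is how each transition state is built. By bond order is meant the Wiberg bond order in the IAO basis, by charge the IAO charge, at B3LYP-D3(BJ)/def2-SVP. How far has each of the two bonds come in each member? At the transition state of the trifluoromethoxy member, C5-N4 is further along than C7-O6. At the transition state of the propanoyl member, C5-N4 and C7-O6 are about equally far along. How evenly do the bonds change? The synchronicity at the transition state of the propanoyl member, 0.96, is larger than that at the transition state of the trifluoromethoxy member, 0.71. And where on the path do the two saddle points stand? The transition state is central in both members, and the two members are about the same in the mean share of their change in bond order that the two forming and breaking bonds have made and the charge on N4, all at the transition state.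

Where does the step end? The reaction energy in electronic energy between the reactant and the product, each at its lowest located minimum at ωB97M-V/def2-TZVP//B3LYP-D3(BJ)/def2-SVP in the gas phase for the propanoyl member, -10.6 kcal/mol, is higher than that for the trifluoromethoxy member, -13.8 kcal/mol. The sceptic's next question concerns the method: does the barrier comparison look alike at the level used for the geometries? The barrier in electronic energy above the reactant at its lowest located minimum at B3LYP-D3(BJ)/def2-SVP in the gas phase for the propanoyl member, 10.0 kcal/mol, and that for the trifluoromethoxy member, 10.9 kcal/mol, are about the same.

What do the reacting atoms carry at the transition state? At the forming end, the charge on C7 at the transition state of the trifluoromethoxy member, -0.20 e, is more negative than that at the transition state of the propanoyl member, -0.13 e. At its partner, the charge on O6 at the transition state of the propanoyl member, -0.48 e, is more negative than that at the transition state of the trifluoromethoxy member, -0.45 e. At the breaking end, the charge on C5 at the transition state of the trifluoromethoxy member, -0.27 e, is more negative than that at the transition state of the propanoyl member, -0.19 e. Does the charge on C5 at the transition state go along with the barrier here?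

In this pair the lower barrier in electronic energy above the reactant at its lowest located minimum at ωB97M-V/def2-TZVP//B3LYP-D3(BJ)/def2-SVP in the gas phase goes with the less negative charge on C5 at the transition state.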